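Bonds to make and break in `CC(C)N=[CH2:2].O=[C:1]=[NH:8]>>CC(C)/N=[CH:2]\[C:1](=O)[NH2:8]`: C1-C2 and N8-H2 to make, C2-H2 to break. The class of this step gathers steps that start from two molecules, drawn from a public data set and recomputed alike, in each of which, as here, a carbon-carbon bond forms, a hydrogen-nitrogen bond forms, a carbon-hydrogen bond breaks and a carbon-nitrogen double bond becomes a single bond. The sorting looks at the changing bonds and at which of them share an atom, at nothing beyond in the molecules; the members hold up to 10 non-hydrogen atoms. One molecule, `[CH2:2]=NC(C)C`, is an imine: C2 is a methylene end, doubly bonded to a nitrogen that carries an isopropyl group, and H2 is one of the two hydrogens on C2. The other, `[NH:8]=[C:1]=O`, is isocyanic acid, a chain of three heavy atoms: oxygen, C1, N8. C1 sits in the middle with a double bond to each neighbour and bears no hydrogen; N8 carries one hydrogen. Now the changes. H2 has to travel from carbon to nitrogen: C2-H2 breaks and N8-H2 forms. C1-C2 forms between the two carbons, and C1-N8 drops to a single bond. At the saddle point the reacting atoms C1, C2, H2 and N8 form a ring of four atoms. New in the product is a primary amide group on C2: C1 carries the carbonyl oxygen and N8, N8 now bears two hydrogens, and C2 is left with one hydrogen. Geometries from B3LYP-D3(BJ)/def2-SVP; on them electronic energies in the gas phase, barriers from the separated molecules. +6.1 kcal/mol: by so much this step's barrier moves from B3LYP-D3(BJ)/def2-SVP, 61.3 kcal/mol, to ωB97M-V/def2-TZVP, 67.4 kcal/mol. Among the 76 steps of its class computed alike the median move is +3.7 kcal/mol; between +1.5 kcal/mol and +6.8 kcal/mol lie eight of ten: this step lies inside that span. Take the barrier at B3LYP-D3(BJ)/def2-SVP of a next step computed alike and add the median of its class; the barrier at ωB97M-V/def2-TZVP should lie within 3.1 kcal/mol of that: it held in eight of ten or more of these steps. Left as it stands, this step's 61.3 kcal/mol at B3LYP-D3(BJ)/def2-SVP lies 6.1 kcal/mol from its barrier at ωB97M-V/def2-TZVP; with the median added the sum reads 65.0 kcal/mol and misses by 2.4 kcal/mol: within the allowance. This step is itself among the 76 steps counted.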